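In the reaction `c1ccc(C[C:9](=[CH2:7])/[CH:1]=[CH:10]\[CH:11]=[CH:5]/[CH3:8])cc1>>c1ccc(C/[C:9]([CH3:7])=[CH:1]/[CH:10]=[CH:11]\[CH:5]=[CH2:8])cc1`, a benzyl group sits on C9, next to the methylene end C7, and a methyl group, C8, sits on C5 at the other end of the chain.

The step drawn here, read from left to right, is a [1,7]-sigmatropic hydrogen shift.

What is the reactant? It is an uncharged hydrocarbon with an open chain of six carbons, C7, C9, C1, C10, C11 and C5, in which three double bonds alternate with two single bonds. C9-C7, C10-C1 and C5-C11 are the double bonds; C1-C9 and C11-C10 are the single bonds. C5 bears one hydrogen besides the methyl group, and C8 holds three hydrogens, one of them H8.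

How are the double bonds drawn? The double bond C10-C1 has C9 and C11 cis, and the double bond C5-C11 has C10 and C8 cis.

Which atoms exchange the hydrogen? C8 and C7 stand at the two ends of a run of seven carbons. H8-C8 breaks and H8-C7 forms. The benzyl group's own methylene carbon and its phenyl ring carry no label, and none of their bonds changes.

What becomes of the chain between them? C8-C5, C11-C10 and C1-C9 each rise to a double bond, while C5-C11, C10-C1 and C9-C7 each drop to a single bond.

What is new in the product? C7 is now a methyl group on C9, and C8 is a methylene end on C5. C9 keeps the benzyl group and bears a double bond to C1, with C7 cis to C10. The double bond C11-C10 has C1 and C5 cis.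

Both barriers are electronic energies in the gas phase, counted from the reactant at its lowest located minimum, on geometries from B3LYP-D3(BJ)/def2-SVP. +1.5 kcal/mol: by so much this step's barrier moves from M06-2X/def2-TZVP, 23.8 kcal/mol, to ωB97M-V/def2-TZVP, 25.3 kcal/mol. Eight of ten of the 151 steps of its class computed alike show a move between +1.0 kcal/mol and +1.9 kcal/mol, with a median of +1.4 kcal/mol: this step lies inside that span. In eight of ten or more of these steps the class's median, added to the barrier at M06-2X/def2-TZVP, gave the barrier at ωB97M-V/def2-TZVP to within 0.5 kcal/mol: on a next step of the class computed alike allow for that much. On this step itself 23.8 kcal/mol with the median added gives 25.2 kcal/mol, 0.1 kcal/mol from the 25.3 kcal/mol at ωB97M-V/def2-TZVP: within that allowance.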